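Look at what sits around the reacting atoms in `CCC(=O)[C@@H:8]([O:4][CH:3]=[CH2:2])[CH:7]=[CH2:9]`. C8 carries three things: the ether oxygen O4, the vinyl group C7 and C9, and a propanoyl group. O4 in turn carries a vinyl group of its own, C3 and C2. The two terminal methylene carbons, C2 and C9, lie at the open ends of a chain of six atoms. In the product `CCC(=O)/[CH:8]=[CH:7]/[CH2:9][CH2:2][CH:3]=[O:4]` the bond C2-C9 forms and the bond O4-C8 breaks. C3-O4 rises to a double bond, giving an aldehyde, and C8-C7 rises to a double bond next to the ketone. C2-C3 drops to a single bond, and C7-C9 drops to a single bond. At the saddle point the reacting atoms form a ring of six atoms in a chair.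

The forecaster reasoned that C8 would take on some positive character as its bond to oxygen gives way. It thought that the acyl group would not stabilise this, so the barrier should sit a little above that of an unsubstituted ether of this kind. The forecaster argued that the ketone carbonyl would begin to conjugate with the forming double bond and would partly compensate. For the reaction energy, the forecaster expected the trade of bonds to release energy, and it reasoned that the conjugated trans enone would add extra stabilisation to the product.

Now to the energies, with the convention stated at the start: what follows is electronic energy at ωB97M-V/def2-TZVP on geometries from B3LYP-D3(BJ)/def2-SVP in the gas phase wherever nothing else is named, with each barrier counted from the reactant at its lowest located minimum. For the climb to the chair the calculation finds a barrier of 32.8 kcal/mol in electronic energy above the reactant at its lowest located minimum at ωB97M-V/def2-TZVP//B3LYP-D3(BJ)/def2-SVP in the gas phase. On the height of that climb, the blind forecast of 28.0 kcal/mol for the barrier in electronic energy above the reactant at its lowest located minimum at ωB97M-V/def2-TZVP//B3LYP-D3(BJ)/def2-SVP in the gas phase lies 4.8 kcal/mol under the calculated value. The blind forecast of -23.0 kcal/mol for the reaction energy in electronic energy between the separate, relaxed molecules of the two sides at ωB97M-V/def2-TZVP//B3LYP-D3(BJ)/def2-SVP in the gas phase lies 3.9 kcal/mol under the calculated value.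

The count can also start elsewhere. Taken from the other starting point, the same saddle point has a barrier of 28.9 kcal/mol in electronic energy above the minimum at the reactant end of the path at ωB97M-V/def2-TZVP//B3LYP-D3(BJ)/def2-SVP in the gas phase.

Next comes the level of theory. Keeping the structures of the saddle point and of the minima on both sides as B3LYP-D3(BJ)/def2-SVP gave them, the barrier in electronic energy above the reactant at its lowest located minimum in the gas phase is 26.0 kcal/mol at B3LYP-D3(BJ)/def2-SVP, 24.4 kcal/mol at B3LYP-D3(BJ)/6-31G(d), 33.6 kcal/mol at ωB97X-D/def2-SVP, 32.6 kcal/mol at ωB97X-D/def2-TZVP and 32.8 kcal/mol at ωB97M-V/def2-TZVP. Set against the level of the geometry, in electronic energy in the gas phase, the change from B3LYP-D3(BJ)/def2-SVP to ωB97X-D/def2-TZVP//B3LYP-D3(BJ)/def2-SVP raises the barrier, counted from the reactant at its lowest located minimum, by 6.6 kcal/mol. With the other basis set for the geometry's functional, in electronic energy in the gas phase, the change from B3LYP-D3(BJ)/def2-SVP to B3LYP-D3(BJ)/6-31G(d)//B3LYP-D3(BJ)/def2-SVP lowers the barrier, counted from the reactant at its lowest located minimum, by 1.6 kcal/mol.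

The surrounding medium is the remaining variable. Going from the gas phase to the SMD (solvation model based on density) continuum model of toluene at B3LYP-D3(BJ)/def2-SVP, in electronic energy, lowers the barrier, counted from the reactant at its lowest located minimum, by 1.2 kcal/mol. For the polar solvent, going from the gas phase to the SMD (solvation model based on density) continuum model of acetonitrile at B3LYP-D3(BJ)/def2-SVP, in electronic energy, lowers the barrier, counted from the reactant at its lowest located minimum, by 2.0 kcal/mol.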